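`Fc1ccc(C[S@H+:3][SiH2-:1])cc1>>Fc1ccc(C[S:3][SiH3:1])cc1` and `CC(C)C[S@H+:3][SiH2-:1]>>CC(C)C[S:3][SiH3:1]`

The two reactions shown share their class: either one, taken from left to right as drawn, is a shift of a hydrogen from sulfur to silicon in the Lewis adduct of a silylene with a single thiol molecule, the second half of the insertion into the S-H bond, computed in the gas phase.

The two reactions differ in a single group: the 4-fluorophenyl member carries a 4-fluorophenyl group where the isopropyl member carries an isopropyl group. On the left-hand side of each reaction stands a sulfur-silicon adduct. There S3 bears a formal positive charge and is bonded to H3, Si1 and a methylene carbon, and Si1 bears a formal negative charge and two hydrogens. On the right-hand side stands a neutral molecule, in which S3 is bonded to Si1 and the methylene carbon and Si1 carries three hydrogens, the former H3 among them. The Si1-H3 bond forms and the S3-H3 bond breaks, the same in both members, and the two formal charges are absent from the right-hand side. The changed group is bonded to the methylene carbon: through the ring carbon para to the fluorine in the 4-fluorophenyl member, and through the carbon bearing two methyl groups in the isopropyl member. On both sides of each reaction the group lies further off from the reacting atoms: the methylene carbon stands between it and S3, and S3 stands between that carbon and Si1.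

What is compared throughout is the electronic reaction energy in the gas phase; right-hand side less left-hand side, taken between the reactant and the product, each at its lowest located minimum: that is either member's reaction energy; a difference of 1.0 kcal/mol or less is too close to call; above that, the lower reaction energy is the more negative or less positive one; the structures of reactants and products were optimised once, at B3LYP-D3(BJ)/def2-SVP, and both levels use them.

At B3LYP-D3(BJ)/def2-SVP the 4-fluorophenyl member shows a reaction energy of -43.7 kcal/mol, the isopropyl member one of -43.3 kcal/mol, 0.4 kcal/mol from each other: no lower member is named.

At ωB97M-V/def2-TZVP the reaction energy of the 4-fluorophenyl member is -45.6 kcal/mol and that of the isopropyl member -44.2 kcal/mol: the 4-fluorophenyl member is lower in reaction energy by 1.4 kcal/mol.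

The difference, the isopropyl member's reaction energy less the 4-fluorophenyl member's, is what a formal exchange would cost or give: the isopropyl member's reaction forwards together with the 4-fluorophenyl member's backwards.

The shifts from B3LYP-D3(BJ)/def2-SVP to ωB97M-V/def2-TZVP are -1.9 kcal/mol (the 4-fluorophenyl member) and -0.9 kcal/mol (the isopropyl member); with its sign, the difference is +0.4 kcal/mol before and +1.4 kcal/mol after the change, 1.0 kcal/mol apart.

Within the class (123 counted pairs from 117 reactions), one reaction energy shifts by 1.4 kcal/mol and a pair's difference by 0.4 kcal/mol (median sizes); in eight pairs out of ten the difference changes by 0.7 kcal/mol at most; a lower member is named at B3LYP-D3(BJ)/def2-SVP in 60 pairs; at ωB97M-V/def2-TZVP that member stays lower in 49, gives way in none, and the call is too close in 11; this pair is one of the pairs counted for the class.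

For a pair of the class that was not counted, the difference at ωB97M-V/def2-TZVP can be put equal to the one at B3LYP-D3(BJ)/def2-SVP, a rule that is off by 0.7 kcal/mol or less eight times out of ten; of the 60 ranked pairs the ranking survives in 49; one reaction energy alone shifts by 1.4 kcal/mol in the median, at least double the 0.4 kcal/mol of a difference; the 0.7 kcal/mol reflects how the differences scatter, not how accurate either level is.

For this pair the rule is off by 1.0 kcal/mol, a miss outside the 0.7 kcal/mol that covers eight pairs in ten; at B3LYP-D3(BJ)/def2-SVP no lower member can be named, while at ωB97M-V/def2-TZVP the 4-fluorophenyl member lies lower.

How often such an estimate holds was counted on some computed cases of the class; for further cases it may hold less often.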